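`CO[B:2](OC)[C@@H:5]1[CH:8]=[CH:6][CH:9]=[C:3]1C1OCCO1`

The question is what happens to the shift of boron from C5 to C3 of a cyclopentadiene ring when the group on C3 is changed from 4-pyridyl to 1,3-dioxolan-2-yl. As drawn, the 1,3-dioxolan-2-yl member is `CO[B:2](OC)[C@@H:5]1[CH:8]=[CH:6][CH:9]=[C:3]1C1OCCO1>>CO[B:2](OC)[C@:3]1(C2OCCO2)[CH:5]=[CH:8][CH:6]=[CH:9]1` and the 4-pyridyl member is `CO[B:2](OC)[C@H:5]1[CH:8]=[CH:6][CH:9]=[C:3]1c1ccncc1>>CO[B:2](OC)[C@@:3]1(c2ccncc2)[CH:5]=[CH:8][CH:6]=[CH:9]1`. In both reactants, C5 carries one hydrogen and the boron with its two methoxy groups, and its ring neighbour C3 carries the varied group. The 1,3-dioxolan-2-yl group is attached through the ring carbon between its two oxygens, the 4-pyridyl group through the ring carbon opposite its nitrogen. B2-C3 forms and B2-C5 breaks. The varied group therefore sits directly on the atom that gains a bond, next to the atom that loses one. Around the ring, C5-C8 and C9-C6 rise to double bonds, while C3-C9 and C6-C8 drop to single bonds.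

How high is the barrier in each member? What do the two bonds at boron look like at the transition state? What charge sits on C3 there, and where does each step end?

For the energies, unless something else is named, an energy here is an electronic energy at ωB97M-V/def2-TZVP on geometries from B3LYP-D3(BJ)/def2-SVP in the gas phase, and a barrier is counted from the reactant at its lowest located minimum. Setting one group against the other in the calculation, going from the 4-pyridyl member to the 1,3-dioxolan-2-yl member raises the barrier in electronic energy above the reactant at its lowest located minimum at ωB97M-V/def2-TZVP//B3LYP-D3(BJ)/def2-SVP in the gas phase by 1.5 kcal/mol, from 20.2 kcal/mol to 21.7 kcal/mol.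

For the transition states, bond orders are Wiberg bond orders in the IAO basis and charges are IAO charges, at B3LYP-D3(BJ)/def2-SVP. On the position of the saddle point along the path, the transition state is central in both members. The varied group stands on C3. The bond to ask about next is B2-C3, and then B2-C5. B2-C3 at the transition state of the 4-pyridyl member, 1.82 Å, and B2-C5, 1.85 Å, are about the same, and B2-C3 at the transition state of the 1,3-dioxolan-2-yl member, 1.80 Å, and B2-C5, 1.83 Å, are about the same. Across the two members, the two members are about the same in the B2-C3 distance, the B2-C5 distance, the charge on B2 and the charge on C5, all at the transition state.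

What charge does C3 carry, the atom that bears the varied group? The charge on C3 at the transition state of the 4-pyridyl member, -0.08 e, is more positive than that at the transition state of the 1,3-dioxolan-2-yl member, -0.12 e.

Where does each step end? Comparing both sides of each reaction, the reaction energy in electronic energy between the separate, relaxed molecules of the two sides at ωB97M-V/def2-TZVP//B3LYP-D3(BJ)/def2-SVP in the gas phase for the 1,3-dioxolan-2-yl member, 6.0 kcal/mol, is lower than that for the 4-pyridyl member, 8.4 kcal/mol.

Each member also has a second barrier, from the method used for the geometries: the barrier in electronic energy above the reactant at its lowest located minimum at B3LYP-D3(BJ)/def2-SVP in the gas phase for the 1,3-dioxolan-2-yl member, 23.2 kcal/mol, is higher than that for the 4-pyridyl member, 21.9 kcal/mol.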